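What does one cyano group change at the transition state of a rearrangement in which a carbon moves from carbon to nitrogen and an amine departs? The ethyl member is drawn as `C[CH2:3][C:7](=[O:9])[N-:6][N+:8](C)(C)C>>C[CH2:3][N:6]=[C:7]=[O:9].C[N:8](C)C`, and the cyanomethyl member as `C[N+:8](C)(C)[N-:6][C:7](=[O:9])[CH2:3]C#N>>C[N:8](C)C.N#C[CH2:3][N:6]=[C:7]=[O:9]`. In both, C3 leaves C7 and binds N6, so C3-C7 breaks and C3-N6 forms; N6-N8 breaks in the same step, and trimethylamine departs from the isocyanate. The pair differs in the group on C7 and in nothing else: the ethyl member carries a methyl group on C3, the cyanomethyl member a cyano group. The change therefore stands on an atom that loses one bond and gains another.

Three questions are open. Does the barrier move at all? Which bonds respond at the transition state? What happens to the charge on C3, the atom that carries the change?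

The level is ωB97M-V/def2-TZVP//B3LYP-D3(BJ)/def2-SVP in the gas phase and the energies are given in electronic energy, unless something else is named; a barrier is counted from the reactant at its lowest located minimum. In the calculation, from the cyanomethyl member to the ethyl member the barrier in electronic energy above the reactant at its lowest located minimum at ωB97M-V/def2-TZVP//B3LYP-D3(BJ)/def2-SVP in the gas phase goes down by 5.8 kcal/mol, from 42.2 kcal/mol to 36.4 kcal/mol.

Now the two transition states, bond by bond. The bond orders are of Wiberg's kind, in the IAO basis and the charges are IAO charges, at B3LYP-D3(BJ)/def2-SVP. How far has C3-C7 come, the bond on the atom that carries the change? In the computed structures, the share of its change in bond order that C3-C7 has made at the transition state of the cyanomethyl member, 57%, is larger than that at the transition state of the ethyl member, 48%. What of N6-N8, the bond to the departing amine? Here N6-N8 stands at 76% of its change in bond order at the transition state of the ethyl member, and N6-N8 stands at 71% of its change in bond order at the transition state of the cyanomethyl member.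

Each member also has its own ranking of bonds. N6-N8 is further along than C3-C7 at the transition state of the ethyl member, and at the transition state of the ethyl member, N6-N8 is further along than C3-N6. On the other side of the pair, N6-N8 is further along than C3-N6 at the transition state of the cyanomethyl member. For the new bond and the nitrogen it reaches, the two members are about the same in the share of its change in bond order that C3-N6 has made and the charge on N6, all at the transition state. Along the path, the transition state is central in both members.

The step ends with the isocyanate and trimethylamine, and in the calculation the reaction energy in electronic energy between the separate, relaxed molecules of the two sides at ωB97M-V/def2-TZVP//B3LYP-D3(BJ)/def2-SVP in the gas phase for the cyanomethyl member, -7.3 kcal/mol, is higher than that for the ethyl member, -15.1 kcal/mol. A second look at the barriers shows that the barrier in electronic energy above the reactant at its lowest located minimum at B3LYP-D3(BJ)/def2-SVP in the gas phase for the cyanomethyl member, 35.8 kcal/mol, is higher than that for the ethyl member, 32.4 kcal/mol.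

The charges remain. On the carbon that gives up C3, the charge on C7 at the transition state of the cyanomethyl member, 0.45 e, is more positive than that at the transition state of the ethyl member, 0.42 e. On the atom that carries the change, the charge on C3 at the transition state of the ethyl member, -0.19 e, is more positive than that at the transition state of the cyanomethyl member, -0.28 e. Does the charge on C3 at the transition state go along with the barrier in this pair?

In this pair the lower barrier in electronic energy above the reactant at its lowest located minimum at ωB97M-V/def2-TZVP//B3LYP-D3(BJ)/def2-SVP in the gas phase goes with the less negative charge on C3 at the transition state.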